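`C(c1ccc(cc1)OC)(Nc1c2cc(c[n:2]c2[nH]n1)Br)=O.[CH3:4][Br:8]`

The forecaster thought of the lone pair on N2 on seeing `C(c1ccc(cc1)OC)(Nc1c2cc(c[n:2]c2[nH]n1)Br)=O.[CH3:4][Br:8]>>N(C(c1ccc(OC)cc1)=O)c1c2c([n+:2]([CH3:4])cc(c2)Br)[nH]n1.[Br-:8]`, and it reasoned that this pair would attack C4 from the back while bromide left. What happens here is a substitution of halide by a pyridine-type nitrogen. The forecaster reasoned that two neutral molecules had to become an ion pair with nothing around them to take up the growing charges. It reasoned that much charge had to separate before the energy turned over, which should place the transition state toward the product side. The forecaster judged that the pyrazole nitrogen-hydrogen group should donate density into the pyridine ring and make N2 somewhat more basic. It expected the ring bromine to withdraw density and cancel part of this. The forecaster assumed that the aryl amide framework was too remote to act directly but could help with the developing dipole. The forecaster pictured the hydrogen of the nitrogen-hydrogen group making a weak electrostatic contact with the departing bromide. That contact should ease the barrier compared with plain pyridine. For the transition state it expected the carbon-bromine bond to be stretched well beyond its normal length. It expected the nitrogen-carbon bond to be substantially formed but longer than in the product.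

For the numbers that follow, the measure is gas-phase electronic energy, from the isolated molecules, unless said otherwise. The origin of both geometries and energies is the neural network potential OrbMol v2. The computation yields a 31.4 kcal/mol barrier. The blind guess of 19.0 kcal/mol for the barrier ended up 12.4 kcal/mol too low. At the heart of the step, the atoms N2, C4 and Br8 make an angle N2-C4-Br8 of 177° at the saddle point. For the bonds themselves, Wiberg bond orders and charges are from GFN2-xTB. On that footing the optimised structure carries an N2-C4 bond order of 0.40 at the saddle and a C4-Br8 bond order of 0.54. Between the two partners, the substrate has given up charge at the transition state, and the bromomethane has taken up charge at the saddle point. The lengths come next, beginning with the bond to bromine. The C4-Br8 bond shows C4-Br8 measuring 1.94 Å at the path's reactant end and a C4-Br8 distance of 2.49 Å at the transition state. The forecast of 2.50 Å for C4-Br8 was 0.01 Å too long. The bond to the ring nitrogen shows an N2-C4 length of 1.47 Å at the product end and an N2-C4 distance of 1.90 Å in the transition state. The forecast of 1.97 Å for N2-C4 proved 0.07 Å too long. The barrier is that of a single initial conformer. The potential aims to copy ωB97M-V/def2-TZVPD.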